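The structure is `c12c(ccc(OC)c2)[nH:6][c:7]([C:2]([NH:3][c:5]2[cH:8]c(c3c(cccc3)c2CCCl)N)=[O:1])c1`. At one end a methoxy group sits on the six-membered ring of an indole, whose five-membered ring holds N6, bearing its hydrogen, next to C7. From C7 the path passes to the carbonyl carbon C2, double-bonded to O1, and on to N3, which carries H3 and the naphthalene carbon C5. That ring system bears a chloroethyl group on the carbon beside C5, while C8, on the other side of C5, stands next to the carbon bearing the amino group. The moving part is C2-N3, the bond joining the carbonyl to the nitrogen. The motion is a turn around the bond from carbon to nitrogen in an N-aryl amide. C5 and H3 trade places: C5 is on the side of O1 in the starting form, H3 in the final form. The source of both geometries and energies is OrbMol v2, a neural network potential.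

The forecast, made with the drawing, the kind of step and a note on the starting form in hand and with no number, took C2-N3 as a true partial double bond, the lone pair of N3 being delocalised into the carbonyl. It placed C5 on the oxygen side and H3 pointing away, with the hydrogen on C8 in a weak attractive contact with O1 and the aryl group clear of the indole. The chloroethyl group beside C5 was judged to turn the naphthalene ring out of the amide plane, weakening the ring's competition for that lone pair and lifting the barrier a little above that of a flat anilide. Against this stood the electron-rich indole at C7, which donated into the carbonyl and eased its demand on N3, and the freed lone pair at the saddle, which could turn towards the aryl ring and recover some stabilisation; together these were taken to bring the barrier below that of a simple alkyl amide. The gas phase, with nothing around the molecule to stabilise the polar ground state, was also thought to keep the barrier moderate. At the saddle the nitrogen was pictured as pyramidalising and the resonance as lost, stretching C2-N3 to a little short of a pure single bond, with the carbon still trigonal.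

Gas-phase electronic energy is meant, counted from the first minimum, unless said otherwise. The turn requires a climb of 13.5 kcal/mol in electronic energy to the saddle point and presents a barrier of 13.1 kcal/mol in free energy (298 K, one atmosphere, low modes treated after Grimme). The path was followed from a single starting conformer. The guess for the barrier in electronic energy, 16.5 kcal/mol, proved 3.0 kcal/mol too high. OrbMol v2 was trained to match ωB97M-V with def2-TZVPD. The end minus the start is 0.9 kcal/mol in electronic energy, too little to call one the lower. In free energy at 298 K, the end minus the start is 1.1 kcal/mol.

C2-N3 goes from 1.36 Å through 1.44 Å at the top of the barrier to 1.36 Å. For the axis at the saddle point the guess came to 1.43 Å, 0.01 Å too short. The torsions follow the turn. The torsion angle O1-C2-N3-H3 reads 69° at the top of the barrier, against about 175° in the starting form and about 0° in the final form. The torsion O1-C2-N3-C5 reads -62° at the top of the barrier, against about 0° in the starting form and about -170° in the final form. At the top of the barrier both groups on N3 lean toward O1, one on each face of the carbonyl plane. On the indole side, the tilt about C7-C2, counted from flat, keeps the value about 0° from start to end. On the aryl side, N3-C5 turns as well on the way; at the top of the barrier the twist about N3-C5 (zero when flat) comes to about 40°; it is about 15° in the starting form and about 70° in the final form. The total of the bond angles around N3 reads about 340° at the top of the barrier, against 360° in the starting form and 359° in the final form. Only one of the two paths over the top was followed.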